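The whole step as drawn is `[CH3:6][OH:8].C1CC1[N:3]=[CH2:4]>>[CH2:6]=[O:8].C1CC1[NH:3][CH3:4]`, and the groups on the reacting atoms can be read straight off it. In the alcohol `[CH3:6][OH:8]`, C6 is a methyl carbon: it carries three hydrogens, H6 among them, and is joined to O8. O8 carries H8 and is bonded to C6. That leaves hydrogens as the sole substituents on C6, and the molecule has no further carbon. In the imine `[CH2:4]=[N:3]C1CC1`, C4 is a methylene end: it carries two hydrogens and is double-bonded to N3. N3 carries the one large substituent in the whole step, a cyclopropyl group, attached directly through one of its ring carbons. That cyclopropyl group is a ring of three carbons.

The step drawn here, read from left to right, is an uncatalysed transfer of two hydrogens from an alcohol to an imine.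

The two hydrogens that move sit on neighbouring atoms of the alcohol, H6 on C6 and H8 on O8. The atoms that receive them are neighbours as well, C4 and N3. H6 passes from carbon to carbon: H6-C6 breaks and H6-C4 forms. H8 passes from oxygen to nitrogen: O8-H8 breaks and H8-N3 forms. So two bonds form and two break, all in the same step. Between the heavy atoms, C6-O8 rises to a double bond and C4-N3 drops to a single bond. The other two hydrogens on C6 and the two on C4 stay where they are, and the cyclopropyl group is drawn the same on both sides.

The alcohol thus gives up both hydrogens and leaves as formaldehyde, `[CH2:6]=[O:8]`, in which O8 carries no hydrogen and C6 keeps two. The imine takes up both hydrogens and becomes the secondary amine `[CH3:4][NH:3]C1CC1`, in which N3 carries the former H8, the cyclopropyl group and the methyl carbon C4. How far have the four forming and breaking bonds come at the saddle point, and where does this step stand among others of its class?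

Energies are electronic, at B3LYP-D3(BJ)/def2-SVP in the gas phase, counted from the complex of the two partners; how far a bond has come means the share made of its change in Wiberg bond order between the path's two ends. The barrier comes to 33.3 kcal/mol, the reaction energy to +5.6 kcal/mol. The saddle point has H6-C4 at 1.53 Å (bond order 0.33), H8-N3 at 1.14 Å (bond order 0.62), H6-C6 at 1.28 Å (bond order 0.60) and O8-H8 at 1.39 Å (bond order 0.27). At the saddle point the four forming and breaking bonds have come 51% of their way on the mean; its class, 92 steps computed alike, has a median of 51%, with eight of ten from 49% to 56%: this step lies inside that span. Halved at the median of their reaction energies, +4.0 kcal/mol, these steps show a median of 50% at the saddle points of the half with the lower reaction energies and of 54% in the other half: in this class the bonds have come less far at the saddle points of the steps with the lower reaction energies; this step is of the half with the higher reaction energies. Three classes computed alike, in the order of their median reaction energies, each with that median and with the median of how far the bonds have come at its saddle points: a 1,3-dipolar cycloaddition of an azimine to an alkyne, 383 steps: -50.3 kcal/mol, 30%; a ring closure of an N-acyl nitrile imine to a 1,3,4-oxadiazole, 97 steps: -31.8 kcal/mol, 16%; this step's class, 92 steps: +4.0 kcal/mol, 51%. Eight of ten or more of the steps of this step's class keep within 5 points of its median; allow for as much on a next step of the class; less far the lower that next step's reaction energy. At the more reliable ωB97M-V/def2-TZVP the median reaction energy for the ring closure of an N-acyl nitrile imine to a 1,3,4-oxadiazole would be about -41 kcal/mol in place of -31.8 kcal/mol.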